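Look at `C[CH:8]1OC(=O)[CH:6]=[C:2]1[OH:5]>>[H]/[O+:5]=[C-:2]/[CH:6]1C(=O)O[CH:8]1C` and start with what surrounds the reacting atoms. C8 carries a methyl group, a hydrogen and the ring oxygen of an ester group; C6 carries a hydrogen and is bonded to the carbonyl carbon of that ester; C2 carries the hydroxyl group, whose oxygen is O5. In this step a carbon-carbon bond forms, a carbon-carbon bond breaks, a carbon-oxygen single bond becomes a double bond and a carbon-carbon double bond becomes a single bond; the steps of its class, steps that start from one molecule, taken from a public data set and computed anew, all share this pattern of bonds between the same elements. The sorting looks at the changing bonds and at which of them share an atom, at nothing beyond in the molecule; the members hold up to 10 non-hydrogen atoms. What is the reactant? It is a five-membered ring of C8, the ester oxygen, the carbonyl carbon, C6 and C2, with a double bond between C6 and C2. The hydroxyl group therefore sits on one end of that double bond, and C8 is attached to the same end. What happens to C8? It changes partner: C8-C2 breaks and C8-C6 forms, so C8 ends up on the other carbon of the former double bond. C2-C6 drops to a single bond, and C2-O5 rises to a double bond. What is new in the product? A four-membered ring of C6, C8, the ester oxygen and the carbonyl carbon now holds the ester group. C2 stands outside that ring, bonded to C6 and O5 alone, with a formal negative charge, and O5 bears its hydrogen and a formal positive charge. Barriers from the minimum at the reactant end of the path, in electronic energy, in the gas phase, on geometries optimised at B3LYP-D3(BJ)/def2-SVP. The barrier of this step: 90.6 kcal/mol at B3LYP/def2-SVP; 91.0 kcal/mol at B3LYP-D3(BJ)/def2-SVP; the move, +0.4 kcal/mol. The 73 steps of its class computed alike show -0.4 kcal/mol in the median for that change, eight of ten between -0.9 kcal/mol and +0.3 kcal/mol: this step lies over the upper end of that span. The class's median move is small, -0.4 kcal/mol, so it is the allowance that counts; for a next step of this class computed alike, add the class's median to its barrier at B3LYP/def2-SVP and allow 0.7 kcal/mol either way for the barrier at B3LYP-D3(BJ)/def2-SVP: in the class itself that held for eight of ten or more of the steps. This step's own barriers, 90.6 kcal/mol at B3LYP/def2-SVP and 91.0 kcal/mol at B3LYP-D3(BJ)/def2-SVP, differ by 0.4 kcal/mol; adding the median gives 90.2 kcal/mol and leaves 0.8 kcal/mol: outside the allowance; here the barrier at B3LYP/def2-SVP taken as it is lies nearer than the sum. The 73 steps counted include this step.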